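`C[c:10]1[n:6][n:2][cH:1][n:8][n:9]1.C[Si](C)(C)C[C:4]#[CH:7]>>C[Si](C)(C)C[C:4]1=[CH:7][C@@H:1]2[N:2]=[N:6][C@@:10]1(C)[N:9]=[N:8]2`

`C[c:10]1[n:6][n:2][cH:1][n:8][n:9]1.CC(C)(C)[C:4]#[CH:7]>>CC(C)(C)[C:4]1=[CH:7][C@@H:1]2[N:2]=[N:6][C@@:10]1(C)[N:9]=[N:8]2`

Read from left to right, both reactions drawn here are of one class: each is a Diels-Alder reaction of an azine with an alkyne.

The single change between the two structures is the group on C4: the (trimethylsilyl)methyl member carries there a methylene carbon bonded to a silicon atom with three methyl groups, and the tert-butyl member carries a quaternary carbon with three methyl groups. In each member this group stands directly on an atom that gains a bond. Both members share one azine, a methyl-substituted tetrazine, whose six-membered ring holds four nitrogen atoms and two carbon atoms. C10 bears the methyl group and C1 bears a hydrogen atom. The partner in each member is a terminal alkyne, with a hydrogen atom on C7. Two bonds form, C10-C4 and C1-C7, and the drawing shows no bond breaking. C10-N9, C10-N6, N8-C1 and N2-C1 each drop to a single bond, while N9-N8 and N6-N2 each rise to a double bond. C4-C7, a triple bond in the alkyne, is a double bond in the product. Each product is a bicycle with bridgeheads C1 and C10, linked through C4-C7, through N6-N2 and through N9-N8.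

Which barrier is the lower is said only for gaps over 1.0 kcal/mol; no structure is optimised anew for the other kind of energy: geometries and harmonic frequencies are those of B3LYP-D3(BJ)/def2-SVP; the numbers compared are barriers at B3LYP-D3(BJ)/def2-SVP in the gas phase; the two barriers have the same kind of zero: the separated molecules; a zero-point-corrected energy holds the electronic energy and the zero-point energy of the harmonic vibrations.

In electronic energy one finds a barrier of 13.2 kcal/mol for the (trimethylsilyl)methyl member and of 18.9 kcal/mol for the tert-butyl member; the (trimethylsilyl)methyl member's is the lower by 5.7 kcal/mol.

The (trimethylsilyl)methyl member comes to a barrier of 14.6 kcal/mol in the zero-point-corrected energy, the tert-butyl member to one of 20.1 kcal/mol; between the two lies a gap of 5.5 kcal/mol, the (trimethylsilyl)methyl member being the lower.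

From electronic energy to the zero-point-corrected energy the (trimethylsilyl)methyl member's barrier moves by +1.4 kcal/mol and the tert-butyl member's by +1.2 kcal/mol: the gap (the tert-butyl member's barrier less the (trimethylsilyl)methyl member's) goes from +5.7 kcal/mol to +5.5 kcal/mol and so moves by 0.2 kcal/mol.

Taking the counted pairs of the class together, 100 pairs of 84 reactions, the sizes of the moves have these medians: 1.2 kcal/mol for a barrier, 0.2 kcal/mol for a gap; for eight of ten gaps the move is 0.3 kcal/mol or less; taken over the 46 pairs whose gap is called in electronic energy: the same order in the zero-point-corrected energy in 46, the other order in none, too close to call in none; the class's count takes in this pair too.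

When a further pair of the class is taken up, the gap in electronic energy carries over to the zero-point-corrected energy as it is, within 0.3 kcal/mol in eight cases of ten; against a gap's 0.2 kcal/mol, a barrier's own median move is 1.2 kcal/mol: twice as much or more; the 0.3 kcal/mol comes from the spread of the gaps' moves and says nothing of the error of the harmonic treatment.

The gap of this pair moves by 0.2 kcal/mol, which lies within the 0.3 kcal/mol that covers eight cases of ten; and the order stands: the lower barrier is the (trimethylsilyl)methyl member's in electronic energy and in the zero-point-corrected energy.

How often such an estimate holds was counted on some computed cases of the class; for further cases it may hold less often.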